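What is "the barrier" of the step `C[C:6](C)=[CH:10]CC#N.C1CC1[C:8](=[O:3])[O:5][OH:9]>>C[C:6]1(C)[C@H:10](CC#N)[O:9]1.C1CC1[C:8]([OH:3])=[O:5]`, and how many numbers can stand under that name for one saddle point?

In the alkene `C[C:6](C)=[CH:10]CC#N`, C6 carries two methyl groups, and C10 carries one hydrogen and a methylene group that bears the cyano group. The peracid `[O:3]=[C:8]([O:5][OH:9])C1CC1` carries a cyclopropane ring. That ring is bonded to C8, which holds O3 by a double bond and O5 by a single bond; O5 is joined to O9, and O9 carries H9.

As drawn, from left to right, this step is an epoxidation of an alkene by a peracid (the Prilezhaev reaction).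

Three bonds form: C6-O9 and C10-O9 close the ring of `C[C:6]1(C)[O:9][C@H:10]1CC#N`, and H9-O3 belongs to the acid `[O:5]=[C:8]([OH:3])C1CC1`. O9-H9 and O9-O5 break. C6-C10 drops to a single bond, C8-O3 drops to a single bond, and O5-C8 rises to a double bond.

How high does the saddle point stand? From which starting point is that height counted? And what becomes of the number at other levels on the same geometries?

Barriers are counted from the separated molecules; unless something else is named they are given in electronic energy, in the gas phase, at ωB97M-V/def2-TZVP//B3LYP-D3(BJ)/def2-SVP. For this step the calculation arrives at a barrier in electronic energy above the separated molecules at ωB97M-V/def2-TZVP//B3LYP-D3(BJ)/def2-SVP in the gas phase that comes to 20.6 kcal/mol.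

The two partners also form a complex, and that minimum is a second starting point. The same saddle point has a barrier in electronic energy above the complex of the two partners at ωB97M-V/def2-TZVP//B3LYP-D3(BJ)/def2-SVP in the gas phase that comes to 26.4 kcal/mol.

How far apart do the two zeros lie on the level of the geometries themselves? Counted from the complex of the two partners the barrier in electronic energy at B3LYP-D3(BJ)/def2-SVP in the gas phase is 8.2 kcal/mol higher than counted from the separated molecules. The depth of the complex is no sharp number here: in a double-zeta basis close partners borrow each other's basis functions, and that lowers both the complex and the transition state by a few kcal/mol against the separated molecules.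

Now the other levels, side by side. With the saddle point and the minima on both sides kept as optimised at B3LYP-D3(BJ)/def2-SVP, the barrier in electronic energy above the separated molecules in the gas phase comes to 9.0 kcal/mol at B3LYP-D3(BJ)/def2-SVP, 22.1 kcal/mol at M06-2X/6-311+G(d,p), 12.7 kcal/mol at PBE0-D3(BJ)/def2-SVP, 17.6 kcal/mol at ωB97X-D/6-311+G(d,p) and 20.6 kcal/mol at ωB97M-V/def2-TZVP.

Each of them can also be set beside the level of the geometries, one at a time. Set against B3LYP-D3(BJ)/def2-SVP, PBE0-D3(BJ)/def2-SVP//B3LYP-D3(BJ)/def2-SVP raises the barrier, counted from the separated molecules, by 3.7 kcal/mol, both in electronic energy in the gas phase. Set against B3LYP-D3(BJ)/def2-SVP, ωB97X-D/6-311+G(d,p)//B3LYP-D3(BJ)/def2-SVP raises the barrier, counted from the separated molecules, by 8.6 kcal/mol, both in electronic energy in the gas phase. Set against B3LYP-D3(BJ)/def2-SVP, M06-2X/6-311+G(d,p)//B3LYP-D3(BJ)/def2-SVP raises the barrier, counted from the separated molecules, by 13.1 kcal/mol, both in electronic energy in the gas phase.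

Where does the step lead? The step has a reaction energy in electronic energy between the minima at the two ends of the path at B3LYP-D3(BJ)/def2-SVP in the gas phase that comes to -57.4 kcal/mol. It also has a reaction energy in electronic energy between the minima at the two ends of the path at ωB97M-V/def2-TZVP//B3LYP-D3(BJ)/def2-SVP in the gas phase that comes to -57.7 kcal/mol.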